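Let us put both molecules on the board and read the substituents before anything else. One partner is `Cl[C:7]#[N+:4][O-:3]`: a chlorine sits on C7, C7 is drawn triply bonded to N4, and N4 carries the formal positive charge while its neighbour O3 carries the negative one. The other partner is `O=C1C=CC(=O)[CH:8]=[C:1]1F`: a six-membered ring with two carbonyl groups and two ring double bonds. The double bond we care about is C8-C1. C1 bears the fluorine and is flanked by one carbonyl carbon; C8 bears a hydrogen and is flanked by the other carbonyl carbon.

Now the product, `O=C1C=CC(=O)[C@H:8]2[C:7](Cl)=[N:4][O:3][C@@:1]12F`. C7-C8 forms and O3-C1 forms, so the three-atom chain O3, N4, C7 is stitched across the two alkene carbons. Along the way C8-C1 drops to a single bond, and the triple bond at C7 is drawn as a double bond in the product. At the saddle point the reacting atoms make a ring of five. C1 ends up carrying fluorine and oxygen at once, and C8 keeps its hydrogen.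

We have one set of optimised structures, the saddle point and the minima on both sides, all found at B3LYP-D3(BJ)/def2-SVP. Every other level is a single point on those structures. Before any energy goes on the board we fix the convention: what follows is electronic energy at B3LYP-D3(BJ)/def2-SVP in the gas phase wherever nothing else is named, with each barrier counted from the separated molecules.

What does the barrier do when we exchange the level and keep the structures? How far does the number differ when the same functional is taken in its plain form, when the basis set is exchanged, and when another functional is put in?

We take them in that order. For the plain form, going from B3LYP-D3(BJ)/def2-SVP to B3LYP/def2-SVP//B3LYP-D3(BJ)/def2-SVP, in electronic energy in the gas phase, raises the barrier, counted from the separated molecules, by 7.9 kcal/mol. With the other basis set, going from B3LYP-D3(BJ)/def2-SVP to B3LYP-D3(BJ)/6-31G(d)//B3LYP-D3(BJ)/def2-SVP, in electronic energy in the gas phase, lowers the barrier, counted from the separated molecules, by 1.5 kcal/mol. With the other functional, going from B3LYP-D3(BJ)/def2-SVP to PBE0-D3(BJ)/def2-SVP//B3LYP-D3(BJ)/def2-SVP, in electronic energy in the gas phase, moves the barrier, counted from the separated molecules, by 0.4 kcal/mol, which counts as about the same.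

How high, then, is each barrier itself? Written out in the same order, with the saddle point and the minima on both sides kept as optimised at B3LYP-D3(BJ)/def2-SVP, the barrier in electronic energy above the separated molecules in the gas phase comes to 1.9 kcal/mol at B3LYP-D3(BJ)/def2-SVP, 9.8 kcal/mol at B3LYP/def2-SVP, 0.3 kcal/mol at B3LYP-D3(BJ)/6-31G(d) and 2.3 kcal/mol at PBE0-D3(BJ)/def2-SVP.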